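Student: When `CC[C:3]#[N+:1][N-:9]C` meets `C[C:8]#[C:7]Br`, what happens in the ring as it closes, and where on the way is the top of the climb?

Tutor: Look at the ring of atoms in which everything happens. It has five members: C3, N1 and N9 from the first molecule, C7 and C8 from the second. With labels the two molecules are `CC[C:3]#[N+:1][N-:9]C` and `C[C:8]#[C:7]Br`, and the product is `CC[c:3]1[n:1][n:9](C)[c:7](Br)[c:8]1C`. In the first molecule C3 carries an ethyl group and is drawn with a triple bond to N1, which bears a formal positive charge. N1 is bonded to N9, which bears a formal negative charge and a methyl group. In the second molecule C8 carries a methyl group and C7 carries the bromine, and the two carbons are joined by a triple bond.

Now read off what has to change. Two bonds form: C3-C8 is a new bond between the two molecules, and N9-C7 is a new bond as well. These two links join the ends of the three-atom chain to the two alkyne carbons, so a five-membered ring closes. In the product the ethyl group on C3 and the methyl group on C8 are neighbours, and so are the methyl group on N9 and the bromine on C7.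

That leaves open questions. Where along the path does the transition state lie? How high is it? Which of the two new bonds has come further there? And does the path pause anywhere between the two ends?

Two conventions are needed for the walk. On the language of bonding, by bond order is meant the Wiberg bond order in the IAO basis. For the heights, energies are given in electronic energy at B3LYP-D3(BJ)/def2-SVP in the gas phase, unless something else is named, and a barrier is counted from the complex of the two partners.

Start with the overall form of the path: the path has a single stage. Next, find the summit on it: the transition state comes at 21% of the stretch of the path in which the bonds change. What there is to look at in the molecule at that place is the pair of gaps across which the new bonds are being made, one at the carbon end and one at the nitrogen end of the chain. In the calculation, at 21% of the stretch of the path in which the bonds change the electronic energy at B3LYP-D3(BJ)/def2-SVP in the gas phase is 9.9 kcal/mol above the complex of the two partners, with C3-C8 at 2.43 Å (bond order 0.19), N9-C7 at 2.42 Å (0.18). As for the two gaps against each other, C3-C8 and N9-C7 are about equally far along at the transition state. And for the place of the summit in the whole change, judged by how far the bond changes have come, the transition state is early.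

You asked about the height. The optimised saddle point has a barrier of 9.9 kcal/mol in electronic energy above the complex of the two partners at B3LYP-D3(BJ)/def2-SVP in the gas phase. On the same geometries, a second level of theory gives a barrier of 11.9 kcal/mol in electronic energy above the complex of the two partners at ωB97M-V/def2-TZVP//B3LYP-D3(BJ)/def2-SVP in the gas phase.

Now go on past the summit to the product end. Keep your eye on the same two distances, and on the energy beside them, once the ring is all but closed. Close to the end, at 97% of the stretch of the path in which the bonds change the electronic energy at B3LYP-D3(BJ)/def2-SVP in the gas phase is 85.1 kcal/mol below the complex of the two partners, with C3-C8 at 1.50 Å (bond order 1.19), N9-C7 at 1.42 Å (1.16).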